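Which bonds have to be made, and which have to change, in `C=C[C:2]#[N+:8][O-:7].O=C/[CH:3]=[CH:1]/C(F)(F)F>>C=C[C:2]1=[N:8][O:7][C@H:1](C(F)(F)F)[C@H:3]1C=O`? The step drawn here, read from left to right, is a 1,3-dipolar cycloaddition of a nitrile oxide to an alkene. Two bonds have to be made, C2-C3 and O7-C1, and none is drawn as breaking. What are the two partners? On the left you have the nitrile oxide, a chain in which C2 is triply bonded to N8, N8 carries a formal plus charge, and O7, bonded to N8, carries a formal minus charge. The other substituent on C2 is a vinyl group, and its carbon-carbon double bond stands unchanged on both sides of the drawing. The second partner is an aldehyde with a carbon-carbon double bond between C3 and C1, drawn trans. C3 bears the formyl group, C1 bears the trifluoromethyl group, and each of them has one hydrogen.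

Which end meets which? C2 bonds to C3, the carbon with the formyl group, and O7 bonds to C1, the carbon with the trifluoromethyl group. C3-C1 drops to a single bond, and C2-N8, triple on the left, is a double bond on the right.

What is new in the product? You get a ring of five atoms, C2, N8, O7, C1 and C3, and N8 and O7 are drawn with no formal charge. C1 and C3 are each drawn as stereocentres, and the vinyl group on C2 stands outside the ring.

And the saddle point? There the reacting atoms form a ring of five atoms, and the carbonyl of the formyl group is s-trans to the reacting C3-C1 double bond.

Barriers from the separated molecules, in electronic energy, in the gas phase, on geometries optimised at B3LYP-D3(BJ)/def2-SVP. This step's barrier reads 11.9 kcal/mol at M06-2X/def2-TZVP and 9.0 kcal/mol at ωB97M-V/def2-TZVP, a move by -2.9 kcal/mol. Eight of ten of the 1,453 steps of its class computed alike show a move between -3.7 kcal/mol and -2.2 kcal/mol, with a median of -3.1 kcal/mol: this step lies inside that span. What to allow for on a next step of this class computed alike: 0.9 kcal/mol around the barrier at M06-2X/def2-TZVP with the class's median added, as in eight of ten or more of these steps. For this step too the sum came within the allowance: 8.8 kcal/mol, 0.2 kcal/mol from its barrier at ωB97M-V/def2-TZVP.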